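`C/[N:4]=[N+:9](\C)[N-:6]c1cccc(F)c1.Cl[C:7]#[CH:8]>>C[N:4]1[N:9](C)[N:6](c2cccc(F)c2)[C:7](Cl)=[CH:8]1`

`C/[N:4]=[N+:9](\C)[N-:6]C(=O)C(F)(F)F.Cl[C:7]#[CH:8]>>C[N:4]1[N:9](C)[N:6](C(=O)C(F)(F)F)[C:7](Cl)=[CH:8]1`

One class holds both reactions shown: taken from left to right as drawn, either one is a 1,3-dipolar cycloaddition of an azimine to an alkyne.

The alkyne is common to the 3-fluorophenyl member and the trifluoroacetyl member: C7 carries chlorine, C8 carries hydrogen, and a triple bond joins them. Each left-hand side pairs this alkyne with an open chain of three nitrogen atoms, N4, N9 and N6. N4 carries a methyl group and is double-bonded to N9; N9 carries another methyl group and the formal positive charge; N6 is singly bonded to N9 and carries the formal negative charge. Each right-hand side is one neutral molecule containing a ring of five atoms: N4, N9, N6, C7 and C8. Two bonds form in both reactions, N4-C8 and N6-C7, and these close the ring. N4-N9 drops to a single bond, and C8-C7 drops to a double bond. As drawn, no bond is gone, while the formal charges on N9 and N6 are. The one group that is changed stands on N6, an atom that forms one of the new bonds. In the 3-fluorophenyl member a ring carbon of the phenyl group is bound to N6, and the fluorine stands meta to that carbon. In the trifluoroacetyl member the carbonyl carbon is bound to N6, and it carries the trifluoromethyl group. On the right-hand side the group stands on N6 as a ring atom, next to C7, which carries the chlorine.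

Reactants and products keep their gas-phase structures, and the solvent model is applied to these in a single-point calculation; which member has the lower, that is the more negative, reaction energy is said only for differences above 1.0 kcal/mol; for both members the reaction energy is taken between the separate, relaxed molecules of the two sides, right-hand side less left-hand side; neither the kind of energy nor the level changes: each number is an electronic reaction energy at B3LYP-D3(BJ)/def2-SVP.

In the gas phase the reaction energy of the 3-fluorophenyl member is -59.4 kcal/mol and that of the trifluoroacetyl member -65.7 kcal/mol; the difference comes to 6.3 kcal/mol, and the lower value belongs to the trifluoroacetyl member.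

For the reaction energy in a conductor-like polarizable continuum model of toluene the calculation returns -56.9 kcal/mol for the 3-fluorophenyl member and -61.1 kcal/mol for the trifluoroacetyl member; the trifluoroacetyl member's reaction energy is the lower of the two, by 4.2 kcal/mol.

The trifluoroacetyl member's reaction energy less the 3-fluorophenyl member's equals the energy of an exchange on paper, in which the trifluoroacetyl member's reaction runs forwards and the 3-fluorophenyl member's backwards.

From the gas phase to the conductor-like model of toluene, +2.5 kcal/mol is the shift of the 3-fluorophenyl member's reaction energy and +4.6 kcal/mol that of the trifluoroacetyl member's; the difference was -6.3 kcal/mol and becomes -4.2 kcal/mol: a change of 2.1 kcal/mol.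

For 570 pairs from 377 reactions of the class, one reaction energy shifts by 3.7 kcal/mol and a pair's difference by 0.8 kcal/mol (median sizes); in eight pairs out of ten the difference changes by 1.7 kcal/mol at most; 447 pairs can be ranked in the gas phase, and in the conductor-like model of toluene the ranking is unchanged in 423, reversed in none and lost, as too close, in 24; that count includes this pair.

In the case of one more pair from this class, carry the difference in the gas phase over unchanged; eight times out of ten the difference in the conductor-like model of toluene lies within 1.7 kcal/mol of that; the ranking is kept in 423 of 447 ranked pairs; the 0.8 kcal/mol of a difference compares with 3.7 kcal/mol for a reaction energy on its own: at least double; the 1.7 kcal/mol reflects how the differences scatter, not how accurate the continuum model is.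

This pair: a change of 2.1 kcal/mol in the difference, outside the 1.7 kcal/mol that covers eight pairs in ten; and the trifluoroacetyl member keeps the lower reaction energy from the gas phase to the conductor-like model of toluene.

How often such an estimate holds was counted on some computed cases of the class; for further cases it may hold less often.

With the geometries unchanged, a better level, ωB97M-V/def2-TZVP, gives gas-phase reaction energies of -60.9 kcal/mol for the 3-fluorophenyl member and -63.2 kcal/mol for the trifluoroacetyl member. In toluene, by the same solvent shifts as above, they become -58.4 kcal/mol for the 3-fluorophenyl member and -58.6 kcal/mol for the trifluoroacetyl member, so there the two reaction energies are too close to rank.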